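In `C[N+:9](C)([CH2:5][CH3:6])[CH-:2]CC#N`, N9 carries a formal positive charge and two methyl groups, and its two other substituents are the ones of interest. One is an ethyl group, attached through C5, whose terminal carbon C6 bears H6 among its hydrogens. The other is C2, a carbon with a formal negative charge bonded directly to the nitrogen, and C2 in turn bears a methylene group that ends in the cyano group. Read along the atoms, the chain runs from C2 through N9, C5 and C6 to H6, and these five atoms are the ones touched by the drawn bond changes.

The reaction as drawn is `C[N+:9](C)([CH2:5][CH3:6])[CH-:2]CC#N>>[CH2:6]=[CH2:5].C[N:9](C)[CH2:2]CC#N`. Comparing the two sides, H6-C2 forms, H6-C6 breaks and C5-N9 breaks, while C6-C5 rises to a double bond. C2 stays on the nitrogen, and neither product carries a formal charge. As drawn, from left to right, this step is an alpha',beta elimination of a free ammonium ylide over five centres, the ylide carbon taking the beta hydrogen, giving an alkene and a tertiary amine.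

The saddle point of this step and the minima on both sides were optimised at B3LYP-D3(BJ)/def2-SVP, and each other level discussed below is a single point on those geometries. Two questions are open. How high is the barrier at the geometry's own level, and what is the reaction energy there? And how far do those two numbers differ from level to level?

The level is B3LYP-D3(BJ)/def2-SVP in the gas phase and the energies are given in electronic energy, unless something else is named; a barrier is counted from the reactant at its lowest located minimum. For this step the calculation finds a barrier of 10.3 kcal/mol in electronic energy above the reactant at its lowest located minimum at B3LYP-D3(BJ)/def2-SVP in the gas phase. Beside that barrier stands a reaction energy in electronic energy between the separate, relaxed molecules of the two sides at B3LYP-D3(BJ)/def2-SVP in the gas phase that comes to -31.7 kcal/mol.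

Consider the single points in turn, beginning with the two levels that share a basis set. The first of these gives a barrier of 10.9 kcal/mol in electronic energy above the reactant at its lowest located minimum at B3LYP/6-31G(d)//B3LYP-D3(BJ)/def2-SVP in the gas phase. For the two sides it gives a reaction energy in electronic energy between the separate, relaxed molecules of the two sides at B3LYP/6-31G(d)//B3LYP-D3(BJ)/def2-SVP in the gas phase that comes to -38.8 kcal/mol. In electronic energy in the gas phase, the change from B3LYP-D3(BJ)/def2-SVP to B3LYP/6-31G(d)//B3LYP-D3(BJ)/def2-SVP moves the barrier, counted from the reactant at its lowest located minimum, by 0.6 kcal/mol, which counts as about the same. The second of the pair gives a barrier of 11.3 kcal/mol in electronic energy above the reactant at its lowest located minimum at B3LYP-D3(BJ)/6-31G(d)//B3LYP-D3(BJ)/def2-SVP in the gas phase, and for the two sides a reaction energy in electronic energy between the separate, relaxed molecules of the two sides at B3LYP-D3(BJ)/6-31G(d)//B3LYP-D3(BJ)/def2-SVP in the gas phase that comes to -31.0 kcal/mol.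

Two levels remain, each on a basis set of its own. One of them returns a barrier of 17.9 kcal/mol in electronic energy above the reactant at its lowest located minimum at M06-2X/6-311+G(d,p)//B3LYP-D3(BJ)/def2-SVP in the gas phase. The companion figure for the two sides is a reaction energy in electronic energy between the separate, relaxed molecules of the two sides at M06-2X/6-311+G(d,p)//B3LYP-D3(BJ)/def2-SVP in the gas phase that comes to -28.2 kcal/mol. In electronic energy in the gas phase, the change from B3LYP-D3(BJ)/def2-SVP to M06-2X/6-311+G(d,p)//B3LYP-D3(BJ)/def2-SVP raises the barrier, counted from the reactant at its lowest located minimum, by 7.6 kcal/mol. The remaining level returns a barrier of 18.0 kcal/mol in electronic energy above the reactant at its lowest located minimum at ωB97M-V/def2-TZVP//B3LYP-D3(BJ)/def2-SVP in the gas phase. Its companion figure is a reaction energy in electronic energy between the separate, relaxed molecules of the two sides at ωB97M-V/def2-TZVP//B3LYP-D3(BJ)/def2-SVP in the gas phase that comes to -30.1 kcal/mol. In electronic energy in the gas phase, the change from B3LYP-D3(BJ)/def2-SVP to ωB97M-V/def2-TZVP//B3LYP-D3(BJ)/def2-SVP raises the barrier, counted from the reactant at its lowest located minimum, by 7.7 kcal/mol.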